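`c1ccc([C:2]#[N+:8][S-:1])cc1.c1csc([CH:9]=[CH2:6])c1`

How much does the barrier of this step depend on the level of theory you pick?

The bonds to make are C2-C6 and S1-C9, and the step as drawn is `c1ccc([C:2]#[N+:8][S-:1])cc1.c1csc([CH:9]=[CH2:6])c1>>c1ccc([C:2]2=[N:8][S:1][C@@H:9](c3cccs3)[CH2:6]2)cc1`. No bond is drawn as broken outright. C6-C9 drops to a single bond, and C2-N8 is drawn triple on the left and double on the right. The first molecule on the left carries a phenyl ring on C2, a formal positive charge on N8 and a formal negative charge on S1. The second carries a five-membered sulfur ring on C9, and C6 is the methylene end of its double bond. On the right the formal charges are gone, and a new ring of five atoms holds C2, N8, S1, C9 and C6. The phenyl ring stays on C2 and the sulfur ring stays on C9.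

As drawn, from left to right, this step is a 1,3-dipolar cycloaddition of a nitrile sulfide to an alkene.

Now to your question. The saddle point and the minima on both sides were optimised at B3LYP-D3(BJ)/def2-SVP, in the gas phase, and that is the geometry's own level. Every other level is a single point on those structures. So what does going to each other level do to the barrier? How high is the barrier at each one? And what reaction energy comes with each?

For the numbers, unless something else is named, an energy here is an electronic energy at B3LYP-D3(BJ)/def2-SVP in the gas phase and a barrier is counted from the separated molecules. Begin with the dispersion term itself: at B3LYP-D3(BJ)/def2-SVP, in electronic energy, the D3(BJ) dispersion term lowers the barrier, counted from the separated molecules, by 9.5 kcal/mol. Now keep the functional and change the basis set: set against B3LYP-D3(BJ)/def2-SVP, B3LYP-D3(BJ)/def2-TZVP//B3LYP-D3(BJ)/def2-SVP raises the barrier, counted from the separated molecules, by 2.4 kcal/mol; both barriers are in electronic energy in the gas phase. Three levels remain, each with another name in front and another basis set behind it. Taking the first of these, set against B3LYP-D3(BJ)/def2-SVP, PBE0-D3(BJ)/def2-TZVP//B3LYP-D3(BJ)/def2-SVP raises the barrier, counted from the separated molecules, by 1.7 kcal/mol; both barriers are in electronic energy in the gas phase. For the second, set against B3LYP-D3(BJ)/def2-SVP, M06-2X/6-311+G(d,p)//B3LYP-D3(BJ)/def2-SVP raises the barrier, counted from the separated molecules, by 5.7 kcal/mol; both barriers are in electronic energy in the gas phase. For the third, set against B3LYP-D3(BJ)/def2-SVP, ωB97X-D/6-311+G(d,p)//B3LYP-D3(BJ)/def2-SVP raises the barrier, counted from the separated molecules, by 6.2 kcal/mol; both barriers are in electronic energy in the gas phase.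

What are the barriers themselves, taken in the same order? The geometry's own level gives a barrier of 3.0 kcal/mol at B3LYP-D3(BJ)/def2-SVP in the gas phase, in electronic energy, above the separated molecules. With the dispersion term left out, the calculation has a barrier of 12.5 kcal/mol at B3LYP/def2-SVP//B3LYP-D3(BJ)/def2-SVP in the gas phase, in electronic energy, above the separated molecules. The change of basis set brings a barrier of 5.4 kcal/mol at B3LYP-D3(BJ)/def2-TZVP//B3LYP-D3(BJ)/def2-SVP in the gas phase, in electronic energy, above the separated molecules. The first of the three remaining levels gives a barrier of 4.7 kcal/mol at PBE0-D3(BJ)/def2-TZVP//B3LYP-D3(BJ)/def2-SVP in the gas phase, in electronic energy, above the separated molecules. The second comes to a barrier of 8.7 kcal/mol at M06-2X/6-311+G(d,p)//B3LYP-D3(BJ)/def2-SVP in the gas phase, in electronic energy, above the separated molecules. The third stands at a barrier of 9.2 kcal/mol at ωB97X-D/6-311+G(d,p)//B3LYP-D3(BJ)/def2-SVP in the gas phase, in electronic energy, above the separated molecules.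

What energy separates the two sides of the step, in that same order? Here the geometry's own level yields a -41.3 kcal/mol reaction energy at B3LYP-D3(BJ)/def2-SVP in the gas phase, in electronic energy, between the separate, relaxed molecules of the two sides. Leaving out the dispersion term, the calculation arrives at a -31.2 kcal/mol reaction energy at B3LYP/def2-SVP//B3LYP-D3(BJ)/def2-SVP in the gas phase, in electronic energy, between the separate, relaxed molecules of the two sides. The change of basis set brings a -37.8 kcal/mol reaction energy at B3LYP-D3(BJ)/def2-TZVP//B3LYP-D3(BJ)/def2-SVP in the gas phase, in electronic energy, between the separate, relaxed molecules of the two sides. The first of the remaining three has a -48.6 kcal/mol reaction energy at PBE0-D3(BJ)/def2-TZVP//B3LYP-D3(BJ)/def2-SVP in the gas phase, in electronic energy, between the separate, relaxed molecules of the two sides. The second has a -44.5 kcal/mol reaction energy at M06-2X/6-311+G(d,p)//B3LYP-D3(BJ)/def2-SVP in the gas phase, in electronic energy, between the separate, relaxed molecules of the two sides. The third closes the series with a -46.0 kcal/mol reaction energy at ωB97X-D/6-311+G(d,p)//B3LYP-D3(BJ)/def2-SVP in the gas phase, in electronic energy, between the separate, relaxed molecules of the two sides.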